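At the reactant end of the path stand two separate molecules, each with its bonds as drawn, and the reaction that links them to the product is `C=CC[N+:6](=[CH2:4])[O-:9].C[C:7](C1CC1)=[CH2:1]>>C=CC[N:6]1[CH2:4][C@@:7](C)(C2CC2)[CH2:1][O:9]1`. The step drawn here, read from left to right, is a 1,3-dipolar cycloaddition of a nitrone to an alkene. The nitrone has a central nitrogen, N6, that bears an allyl group and the positive formal charge. N6 is joined by a double bond to the methylene carbon C4 and by a single bond to O9, which bears the negative formal charge. The alkene has its double bond between the methylene carbon C1 and C7, and C7 bears a methyl group and a cyclopropyl ring. Neither C4 nor O9 has any bond to the alkene at this end.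

The drawn product holds a ring of five atoms: N6, C4, C7, C1 and O9. Reading round that ring, two new bonds are needed: C4-C7 forms and O9-C1 forms. C4-N6 drops to a single bond, and C7-C1 drops to a single bond. N6 and O9 stay neighbours in the ring, and both are neutral in the drawn product. C7 ends up bonded to four carbons: C4, C1, the methyl carbon and a carbon of the cyclopropyl ring. The double bond of the allyl group stands unchanged in the product.

The path has a single stage. Two conventions apply to what comes next. Unless something else is named, an energy here is an electronic energy at B3LYP-D3(BJ)/def2-SVP in the gas phase and a barrier is counted from the complex of the two partners. The transition state computed for this step is the endo one. Bond orders are Wiberg bond orders in the IAO basis. The atoms to look at are C4 with C7 and O9 with C1. In the calculation, the point at 3% of the stretch of the path in which the bonds change has an electronic energy at B3LYP-D3(BJ)/def2-SVP in the gas phase of 5.7 kcal/mol above the complex of the two partners, with 2.70 Å for C4-C7 (bond order 0.05), 2.53 Å for O9-C1 (0.06).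

Where does the transition state lie? The transition state comes at 50% of the stretch of the path in which the bonds change. How high does it stand? The climb to it comes out as a barrier of 17.3 kcal/mol in electronic energy above the complex of the two partners at B3LYP-D3(BJ)/def2-SVP in the gas phase. Beside it stands a barrier of 21.6 kcal/mol in electronic energy above the complex of the two partners at ωB97M-V/def2-TZVP//B3LYP-D3(BJ)/def2-SVP in the gas phase. How far have the two forming bonds come there? The two forming bonds have made 42% of their change in bond order at the transition state, on average: by that measure (under 40% early, over 60% late) it is central; where it lies on the way, in per cent of the stretch, is another measure. The atoms to look at there are again C4, C7, O9 and C1. The point at 50% of the stretch of the path in which the bonds change has an electronic energy at B3LYP-D3(BJ)/def2-SVP in the gas phase of 17.3 kcal/mol above the complex of the two partners, with 2.12 Å for C4-C7 (bond order 0.43), 2.09 Å for O9-C1 (0.39). The point at 50% of that stretch is not the path's end: its energy stands 39.9 kcal/mol above the minimum at the product end of the path. The calculation finds a -22.6 kcal/mol reaction energy in electronic energy between the minima at the two ends of the path at B3LYP-D3(BJ)/def2-SVP in the gas phase.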